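The question is which bonds change in the step `Cl[C@H:3]1[CH2:9][CH:4]=[N:1]1>>Cl/[CH:3]=[N:1]\[CH:4]=[CH2:9]` and how high its barrier stands. C9-C3 has to break. C9-C4 rises to a double bond. N1-C3 rises to a double bond. C4-N1 drops to a single bond. No pair of atoms that stands apart in the reactant ends up bonded in the product, so the step makes no new connection between atoms.

Now the structures. The reactant `Cl[C@H:3]1[CH2:9][CH:4]=[N:1]1` is a four-membered ring of three carbons and one nitrogen. C3 carries the chlorine and one hydrogen, and it is the one stereocentre drawn. C9 is the ring methylene, bonded to C3 on one side and to C4 on the other. C4 carries one hydrogen and is joined to N1 by the one double bond of the ring. N1 bears no hydrogen and links back to C3 by a single bond.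

The product `[CH2:9]=[CH:4]/[N:1]=[CH:3]\Cl` is an open chain with no ring. Read from the chlorine, it runs through C3 and N1 to C4 and ends at the methylene carbon C9. It has two double bonds, one on each side of N1. The chlorine stays on C3, and no hydrogen changes its carbon: C3 and C4 keep one each, and C9 keeps two. Reactant and product are therefore isomers. C3, now doubly bonded, is no stereocentre in the product.

The bookkeeping is short. The reactant has one ring and one double bond, the product no ring and two double bonds, so the ring bond that is lost reappears as the extra double bond. What does this ring opening cost?

Energies are electronic, at B3LYP-D3(BJ)/def2-SVP; the barrier is counted from the minimum at the reactant end of the path; each number in a solvent rests on single points at the gas-phase geometries and is set against the gas phase; 0.5 kcal/mol or less counts as about the same. For this ring opening the calculation finds a barrier of 41.1 kcal/mol in the gas phase. In the conductor-like model acetonitrile raises the barrier by 1.4 kcal/mol and toluene raises it by 0.7 kcal/mol. In SMD acetonitrile raises the barrier by 2.6 kcal/mol and toluene raises it by 1.7 kcal/mol. The two continuum models part most for acetonitrile: SMD gives a barrier 1.2 kcal/mol higher than the conductor-like model. By charge is meant the IAO charge. The labelled atoms are, as drawn, C3 bearing the chlorine, the methylene carbon C9, the ring carbon C4 and the ring nitrogen N1; at them C9-C3 breaks, C9-C4 rises to a double bond, N1-C3 rises to a double bond and C4-N1 drops to a single bond. The labelled atoms bear about as much charge, whatever its sign, at the transition state as at the reactant end of the path. In every 100 steps computed alike whose labelled atoms bear about as much charge, signs aside, at the transition state, acetonitrile in the conductor-like model lowers the barrier in 51, raises it in 16 and leaves it about the same in 33: this step belongs to the 16 with the higher barrier; in SMD acetonitrile raises this step's barrier.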